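`O=[N+]([O-])c1ccc([S-:6])cc1.C=C[CH2:8][Br:5]`

Which number is "the barrier" of this step, when several different ones are quoted for one and the same saddle point?

Two bonds carry the answer, S6-C8 and C8-Br5, and they stand in the reaction as drawn: `O=[N+]([O-])c1ccc([S-:6])cc1.C=C[CH2:8][Br:5]>>C=C[CH2:8][S:6]c1ccc([N+](=O)[O-])cc1.[Br-:5]`. S6-C8 forms and C8-Br5 breaks. S6 carries the negative charge on the left side, Br5 carries it on the right, and the ring with its nitro group stays as drawn, as does the carbon-carbon double bond. The step drawn here, read from left to right, is a bimolecular nucleophilic substitution of an alkyl halide by an anion.

How high does the saddle point stand above the two separated molecules? How does that height move with the kind of energy, with the level and with the medium? And what reaction energy closes the step?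

We need one convention to begin with: the level is ωB97M-V/def2-TZVP//B3LYP-D3(BJ)/ma-def2-SVP (with p functions on hydrogen) in a conductor-like polarizable continuum model of acetonitrile, the energies are given in electronic energy and a barrier is counted from the separated molecules, unless something else is named; the geometries were optimised in that medium too. On that convention the calculation gives a barrier of 9.5 kcal/mol at ωB97M-V/def2-TZVP//B3LYP-D3(BJ)/ma-def2-SVP (with p functions on hydrogen) in a conductor-like polarizable continuum model of acetonitrile, in electronic energy, above the separated molecules.

Now walk from one kind of energy to the next. The zero-point vibrations come in at this stage, and the saddle point carries a barrier of 9.4 kcal/mol at ωB97M-V/def2-TZVP//B3LYP-D3(BJ)/ma-def2-SVP (with p functions on hydrogen) in a conductor-like polarizable continuum model of acetonitrile, in electronic energy with zero-point energy, above the separated molecules. Enthalpy is the next kind, and there we meet a barrier of 9.9 kcal/mol at ωB97M-V/def2-TZVP//B3LYP-D3(BJ)/ma-def2-SVP (with p functions on hydrogen) in a conductor-like polarizable continuum model of acetonitrile, in enthalpy, above the separated molecules. Free energy comes after that, with a barrier of 18.9 kcal/mol at ωB97M-V/def2-TZVP//B3LYP-D3(BJ)/ma-def2-SVP (with p functions on hydrogen) in a conductor-like polarizable continuum model of acetonitrile, in free energy (harmonic, 1 atm), above the separated molecules.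

The treatment of low modes after Grimme places the entropy of each vibration between that of a harmonic oscillator and that of a free rotor, closer to the rotor the softer the vibration, and it keeps zero-point energy and enthalpy harmonic. That treatment leaves the saddle point with a barrier of 21.1 kcal/mol at ωB97M-V/def2-TZVP//B3LYP-D3(BJ)/ma-def2-SVP (with p functions on hydrogen) in a conductor-like polarizable continuum model of acetonitrile, in free energy (low modes after Grimme, 1 atm), above the separated molecules.

The standard state is the last choice on this road. With harmonic modes the calculation has a barrier of 17.0 kcal/mol at ωB97M-V/def2-TZVP//B3LYP-D3(BJ)/ma-def2-SVP (with p functions on hydrogen) in a conductor-like polarizable continuum model of acetonitrile, in free energy (harmonic, 1 M), above the separated molecules. With the low modes after Grimme the same saddle point carries a barrier of 19.2 kcal/mol at ωB97M-V/def2-TZVP//B3LYP-D3(BJ)/ma-def2-SVP (with p functions on hydrogen) in a conductor-like polarizable continuum model of acetonitrile, in free energy (low modes after Grimme, 1 M), above the separated molecules.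

Next, keep the geometries and change the level. The barrier in electronic energy above the separated molecules in a conductor-like polarizable continuum model of acetonitrile, always with the saddle point and the minima on both sides as optimised at B3LYP-D3(BJ)/ma-def2-SVP (with p functions on hydrogen), comes to 2.9 kcal/mol at B3LYP-D3(BJ)/ma-def2-SVP (with p functions on hydrogen), 3.3 kcal/mol at B3LYP-D3(BJ)/def2-TZVP, 9.6 kcal/mol at M06-2X/def2-TZVP and 9.5 kcal/mol at ωB97M-V/def2-TZVP.

The medium comes last, with three shifts to set side by side. Going from the gas phase to a conductor-like polarizable continuum model of dichloromethane at B3LYP-D3(BJ)/ma-def2-SVP (with p functions on hydrogen), both on the geometries optimised in a conductor-like polarizable continuum model of acetonitrile, in electronic energy, raises the barrier, counted from the separated molecules, by 5.9 kcal/mol. Next, going from the gas phase to a conductor-like polarizable continuum model of acetonitrile at B3LYP-D3(BJ)/ma-def2-SVP (with p functions on hydrogen), both on the geometries optimised in a conductor-like polarizable continuum model of acetonitrile, in electronic energy, raises the barrier, counted from the separated molecules, by 6.4 kcal/mol. Then, going from the gas phase to a conductor-like polarizable continuum model of water at B3LYP-D3(BJ)/ma-def2-SVP (with p functions on hydrogen), both on the geometries optimised in a conductor-like polarizable continuum model of acetonitrile, in electronic energy, raises the barrier, counted from the separated molecules, by 6.5 kcal/mol.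

Now to where the step leads. The path carries a -21.0 kcal/mol reaction energy at B3LYP-D3(BJ)/ma-def2-SVP (with p functions on hydrogen) in a conductor-like polarizable continuum model of acetonitrile, in electronic energy, between the minima at the two ends of the path. The step ends on a -24.8 kcal/mol reaction energy at ωB97M-V/def2-TZVP//B3LYP-D3(BJ)/ma-def2-SVP (with p functions on hydrogen) in a conductor-like polarizable continuum model of acetonitrile, in electronic energy, between the minima at the two ends of the path.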